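`FC(F)(F)[C:2]#[CH:6].C1CO[BH:4]O1>>FC(F)(F)/[CH:2]=[CH:6]/[B:4]1OCCO1`

`CO[C:2]#[CH:6].C1CO[BH:4]O1>>CO/[CH:2]=[CH:6]/[B:4]1OCCO1`

Taken from left to right as drawn, the one reaction is a hydroboration of an alkyne by a free monomeric borane, boron and hydrogen adding to one side over four centres and so is the other.

The one change between the two structures is the group on C2: the trifluoromethyl member has a trifluoromethyl group there, and the methoxy member has a methoxy group, tied to C2 through its oxygen. On the left-hand side of each reaction stand two separate molecules, the terminal alkyne and the borane. The borane is a five-membered ring of one boron, two oxygens and two carbons. Its boron, B4, carries the hydrogen H4. In the alkyne, C2 and C6 share a triple bond, and C6 is the end carbon. On the right-hand side stands one molecule, an alkene. For both members, the right-hand side has two bonds that the left-hand side has not: C6-B4, which ties the boron ring to the end carbon, and C2-H4. B4-H4 is gone, and C6-C2 is a double bond on the right-hand side. On both sides the changed group stands directly on C2, one of the atoms whose bonds change, and C2 lies between the group and C6.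

For both members the reaction energy is taken between the separate, relaxed molecules of the two sides, right-hand side less left-hand side; the four numbers rest on the structures optimised at B3LYP-D3(BJ)/def2-SVP, on which the harmonic frequencies are computed at the same level; only the kind of energy changes; level and medium stay B3LYP-D3(BJ)/def2-SVP and the gas phase; reaction energies are ranked with their signs, the more negative being the lower, and not ranked at 1.0 kcal/mol or less apart; in the free energies the temperature is 298.15 K and each molecule is an ideal gas at 1 atm; two molecules end as one in both reactions: translation and rotation are given up for vibration, a loss of entropy that the free energy counts and the electronic energy does not.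

For the reaction energy in electronic energy the calculation returns -60.8 kcal/mol for the trifluoromethyl member and -66.9 kcal/mol for the methoxy member: a difference of 6.1 kcal/mol, and the methoxy member lies lower.

In free energy the trifluoromethyl member shows a reaction energy of -46.5 kcal/mol, the methoxy member one of -50.7 kcal/mol: the methoxy member is lower in reaction energy by 4.2 kcal/mol.

The methoxy member's reaction energy less the trifluoromethyl member's equals the energy of an exchange on paper, in which the methoxy member's reaction runs forwards and the trifluoromethyl member's backwards.

The shifts from electronic energy to free energy are +14.3 kcal/mol (the trifluoromethyl member) and +16.2 kcal/mol (the methoxy member); the difference between the two changes by 1.9 kcal/mol, from -6.1 kcal/mol to -4.2 kcal/mol.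

For 75 pairs from 50 reactions of the class, a pair's difference changes by a median of 0.5 kcal/mol, against 15.7 kcal/mol for a reaction energy alone, both as sizes; in eight pairs out of ten the change is 0.8 kcal/mol or less; of 50 pairs with a lower member in electronic energy, that member is still the lower in free energy in 47, the other one in none, and the call is too close in 3; this pair was itself counted.

Looking ahead to the next pair of this class, the difference in electronic energy serves as the estimate in free energy, to within 0.8 kcal/mol eight times out of ten; in 47 of the 50 ranked pairs the lower member stays the same; one reaction energy alone shifts by 15.7 kcal/mol in the median, at least double the 0.5 kcal/mol of a difference; the counts compare one setting with the other and give no verdict on the harmonic treatment.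

Carried over unchanged, this pair's difference would be off by 1.9 kcal/mol, outside the 0.8 kcal/mol allowed; in electronic energy as in free energy, the lower reaction energy belongs to the methoxy member.

How often such an estimate holds was counted on some computed cases of the class; for further cases it may hold less often.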